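Start with what you can read off the drawing: `C[C:1](C)=[S+:9][O-:6].FC[C:7]#[CH:2]>>C[C:1]1(C)[S:9][O:6][C:7](CF)=[CH:2]1`. Two methyl groups sit on C1, and C1 is double-bonded to S9, which carries O6. On the alkyne, C2 is the terminal carbon with its hydrogen, and C7 bears the fluoromethyl group. As drawn, from left to right, this step is a 1,3-dipolar cycloaddition of a sulfine (a thiocarbonyl oxide) to an alkyne. Partner A is `C[C:1](C)=[S+:9][O-:6]`, which bears C1, O6 and S9, and partner B is `[CH:2]#[C:7]CF`, which bears C2 and C7.

Which bonds have to form? Two: C1-C2 forms and O6-C7 forms. The product is a ring of five atoms, running C1, S9, O6, C7, C2 and back to C1. What happens to the bonds that are there from the outset? C1-S9 drops to a single bond, and C2-C7 is drawn as a double bond in the product. The two methyl groups stay on C1, now next to S9 and C2, and the fluoromethyl group stays on C7, now next to O6. That leaves you with open questions. How far apart are the reacting atoms at the saddle point? How far has each new bond come? Which partner gives electrons? What does the bending cost, and how high is the barrier?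

Take the geometry now. The optimised structure has lengths of 2.14 Å for C1-C2 and 2.24 Å for O6-C7 at the transition state. For comparison, the path ends with C1-C2 at 1.51 Å at the product end of the path and O6-C7 at 1.36 Å. The motion across the saddle point comes with a single imaginary frequency of 426i cm-1.

How far has each bond come? Here by bond order is meant the Wiberg bond order in the IAO basis, by charge the IAO charge, at B3LYP-D3(BJ)/def2-SVP. C1-C2 stands at 37% of its change in bond order at the transition state, and O6-C7 stands at 24% of its change in bond order. In bond orders, the bond order of O6-C7 at the transition state, 0.26, is smaller than that of C1-C2, 0.38. And the bonds present from the outset? You find a bond order of 1.27 for C1-S9 at the transition state, a bond order of 2.47 for C2-C7 and a bond order of 1.15 for S9-O6. Where does that place the saddle point? The two forming bonds have made 31% of their change in bond order on average, and the saddle point is early. Is there a stop on the way? The path has a single stage.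

Which partner gives electrons? Look at the orbitals: the gap from the HOMO of partner A to the LUMO of partner B at B3LYP-D3(BJ)/def2-SVP, 6.5 eV, is larger than the gap from the HOMO of partner B to the LUMO of partner A at B3LYP-D3(BJ)/def2-SVP, 6.0 eV. At the saddle point the partners carry a net charge of -0.01 e on partner A at the transition state and a net charge of 0.01 e on partner B at the transition state.

Now for the energies. Unless I say otherwise, the setting, unless another is named: electronic energy, ωB97M-V/def2-TZVP//B3LYP-D3(BJ)/def2-SVP, the gas phase, with a barrier measured from the separated molecules. What does it cost to bend each partner into shape? The electronic distortion energy of partner A at B3LYP-D3(BJ)/def2-SVP in the gas phase, 16.6 kcal/mol, is larger than that of partner B, 8.8 kcal/mol. Bring in the attraction between the bent partners, and the 16.6 kcal/mol of electronic energy to distort partner A, the 8.8 kcal/mol of electronic energy to distort partner B and the electronic interaction energy of -14.5 kcal/mol between them add up to the barrier of 10.9 kcal/mol in electronic energy above the separated molecules at B3LYP-D3(BJ)/def2-SVP in the gas phase. How high is the climb in our main setting? The calculation gives a barrier of 20.7 kcal/mol at ωB97M-V/def2-TZVP//B3LYP-D3(BJ)/def2-SVP in the gas phase, in electronic energy, above the separated molecules. And where does the step end? The ring sits at a reaction energy of -50.5 kcal/mol at ωB97M-V/def2-TZVP//B3LYP-D3(BJ)/def2-SVP in the gas phase, in electronic energy, between the separate, relaxed molecules of the two sides.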